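Start with me at the reactant end of the path, before any bond has started to change, and look at what you have in hand: `Fc1ccc([C:3]#[N+:8][O-:5])cc1.C[C:7]#[C:2]CO>>C[c:7]1[c:3](-c2ccc(F)cc2)[n:8][o:5][c:2]1CO`. As drawn, from left to right, this step is a 1,3-dipolar cycloaddition of a nitrile oxide to an alkyne.

What is the molecule on the left? It is the nitrile oxide `Fc1ccc([C:3]#[N+:8][O-:5])cc1`, a chain of three atoms, C3, N8 and O5. C3 is triply bonded to N8, N8 carries a formal positive charge and O5 a formal negative charge. And its partner? It is the alkyne `C[C:7]#[C:2]CO`, in which C7 and C2 are joined by a triple bond.

What does each reacting atom bear? C3 carries a para-fluorophenyl ring, with the fluorine para to the ring carbon bonded to C3. C7 carries a methyl group. C2 carries a hydroxymethyl group. Neither alkyne carbon carries a hydrogen, and C3 carries none either. N8 and O5 carry no substituent at all.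

Which bonds must form? Look at the product, `C[c:7]1[c:3](-c2ccc(F)cc2)[n:8][o:5][c:2]1CO`. Two new bonds appear. C3-C7 forms between the carbon of the nitrile oxide and the alkyne carbon bearing the methyl group. O5-C2 forms between the oxygen and the alkyne carbon bearing the hydroxymethyl group. Those two new bonds close a five-membered ring in the product.

What about the bonds already there? No bond breaks in the drawing. C3-N8 is drawn as a triple bond in the nitrile oxide and C7-C2 as a triple bond in the alkyne, and in the product each is a bond of the ring. N8 and O5 remain bonded to each other.

Now read around the product's ring: O5 is joined to N8 and C2, C2 to C7, C7 to C3, and C3 to N8. All three groups remain on their atoms. The para-fluorophenyl ring on C3 and the methyl group on C7 stand on neighbouring ring atoms, and so do that methyl group and the hydroxymethyl group on C2.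

Between the two ends of the path lies a saddle point, where the reacting atoms form a ring of five atoms: C3, N8, O5, C2 and C7. How far along the path does it lie?

Counted from the complex of the two partners, the energies are electronic, at B3LYP-D3(BJ)/def2-SVP in the gas phase; how far a bond has come is measured by the share made of its change in Wiberg bond order from end to end of the path. The step has a barrier of 21.1 kcal/mol and a reaction energy of -66.5 kcal/mol. At the saddle point C3-C7 measures 2.20 Å (bond order 0.28) and O5-C2 measures 2.37 Å (bond order 0.19). The 118 steps of its class, computed alike, have a median of 18% for how far the two forming bonds have come at the saddle point, and eight of ten lie between 16% and 20%; here it is 20% on the mean: this step lies at the upper edge of that span. Cut in two at their median reaction energy, -76.2 kcal/mol, these steps part so: the more downhill half has its saddle points at a median of 17%, the other half at 19%: in this class the bonds have come less far at the saddle points of the more downhill steps; this step is of the less downhill half. Three classes, computed alike and ordered by their median reaction energies, each with that median and, behind it, the median of how far the bonds have come at its saddle points: this step's class, 118 steps: -76.2 kcal/mol, 18%; a 4 pi electrocyclic ring closure of a pentadienyl cation, 43 steps: -19.5 kcal/mol, 29%; an ester pyrolysis (syn elimination of an acid from a carboxylic or carbonic ester), 54 steps: +9.6 kcal/mol, 53%.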